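Take the structures as drawn: `c1(CC=C(C)C)c2OC(C)(C=Cc2c(c2C(Oc3c4c(OC(C)(C)C=C4)c([c:6]c3Oc12)OC[CH:4]=[CH2:3])=O)O)C>>C1(C)(C)C=Cc2c(O)c3c(Oc4[c:6]5c(OC[CH:4][CH2:3]5)c5c(C=CC(O5)(C)C)c4OC3=O)c(c2O1)CC=C(C)C`. What sits around the reacting atoms? C6 is a ring carbon that carries the radical. One ring neighbour of C6 bears the allyloxy group, whose alkene carbons are C4 and, at the terminus, C3. The other ring neighbour carries an ether oxygen. Which bonds change? C3-C6 forms, and C3-C4 becomes single. The reaction is a six-membered ring closure by an aryl radical onto an allyl group.

What would you expect from the structures alone? One would expect a very reactive radical, with its unpaired electron in an in-plane orbital of strong s character. The forecaster reasoned that the transition state should be early, with little distortion of the alkene and a long forming bond. The forecaster judged the tether to be the main drawback, and it reasoned that the chain would have to stretch to reach the far alkene carbon. It expected that stretch to cost energy, and it expected the frozen rotors of the chain to add an entropic cost.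

Now the geometry. The reactant has C3-C4 measuring 1.32 Å at the reactant end of the path. At the saddle point you see C3-C6 at 2.37 Å in the transition state, along with C3-C4 measuring 1.34 Å at the saddle point. As to the forming bond, the forecast of 2.30 Å for C3-C6 ended up 0.07 Å too short. In the product you find C3-C6 at 1.51 Å at the end of the path, beside a C3-C4 separation of 1.48 Å at the path's end.

How high is the climb? Here, barriers start from the path's first minimum, as gas-phase free energy (low modes treated after Grimme, at 298 K and 1 atm). Both geometries and energies were computed with OrbMol v2 (a neural network potential). The step has a barrier of 5.0 kcal/mol. The blind forecast of 9.5 kcal/mol for the barrier lay 4.5 kcal/mol too high. And where does the step finish? For the whole step you get a reaction energy of -39.2 kcal/mol from the first minimum to the last. One starting conformer underlies the barrier. The potential mimics ωB97M-V in def2-TZVPD.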